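`COC(=O)C[N+:2]([BH-:6](C)C)=[C:7](C)C`

Two methyl groups sit on boron B6, two more sit on carbon C7, and a methylene carbon bearing a methyl ester sits on nitrogen N2, in the reaction as drawn: `COC(=O)C[N+:2]([BH-:6](C)C)=[C:7](C)C>>COC(=O)C[N:2]([B:6](C)C)[CH:7](C)C`. As drawn, from left to right, this step is a hydride shift from boron to carbon in the Lewis adduct of a borane and an imine. The step starts from the Lewis adduct of the borane and the imine, and the B-N bond stays; the saddle point and the path are computed here for that adduct alone, in the gas phase.

In the reactant, N2 carries a formal plus charge and a double bond to C7, while B6 carries a formal minus charge and the hydrogen H6. The two charges stand on neighbouring atoms, joined by the single bond B6-N2. C7 has no hydrogen on the left of the drawing. The ester's carbonyl carbon stands one atom away from N2, with the methylene carbon between them. H6 passes from B6 to C7: the B6-H6 bond breaks and the H6-C7 bond forms. C7-N2 drops to a single bond in the same step. The product carries no formal charges. N2 has three single bonds, to B6, C7 and the methylene carbon. B6 has three groups, N2 and its two methyl groups. C7 has four single bonds, to the former H6, N2 and its two methyl groups. C7 and those methyl groups are an isopropyl group on N2.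

A barrier is counted from the reactant at its lowest located minimum; the geometries are those optimised in the gas phase, and a solvent model enters by single-point energies on them; one level serves throughout, B3LYP-D3(BJ)/def2-SVP, and the energies are electronic. In the gas phase this step's barrier is 24.4 kcal/mol; in a conductor-like polarizable continuum model of acetonitrile it is 27.3 kcal/mol, and the shift is +2.9 kcal/mol. In the class as counted, 108 steps, the shift of the barrier has +2.7 kcal/mol as its median and +1.9 kcal/mol to +3.3 kcal/mol as the span of eight in ten; this step is one of the counted; it lies within that span. If a further step of this class is in question, the barrier in the conductor-like model of acetonitrile is estimated as the one in the gas phase plus 2.7 kcal/mol; that estimate has a margin of 0.8 kcal/mol (so far does the span reach from its median); what the margin covers is the shift's spread among the counted steps, not a model's error. Worked through for this step, 24.4 kcal/mol plus 2.7 kcal/mol equals 27.1 kcal/mol; computed in the conductor-like model of acetonitrile, the barrier is 27.3 kcal/mol; the two lie 0.2 kcal/mol apart, inside the margin; the barrier in the gas phase, left as it is, lies 2.9 kcal/mol from the value computed in the conductor-like model of acetonitrile.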